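How does the step `CCC[C:6](=[CH2:4])[CH2:8][O:1][S@:2](C)=O>>CCC[C:6]([CH2:4][S@@:2](C)(=O)=[O:1])=[CH2:8]` go, and how high is its barrier?

Start with the drawing. C8 is a methylene end bound to O1, and O1 is bound to S2, which also carries a methyl group and an oxygen drawn with a double bond. C6 carries a propyl chain and is joined to C8 by a single bond and to C4, the other methylene end, by a double bond. The step drawn here, read from left to right, is a [2,3] rearrangement of an allyl sulfinate to an allyl sulfone.

Now the bonds. C4-S2 forms and C8-O1 breaks. Around them, C4-C6 drops to a single bond, C6-C8 rises to a double bond, and O1-S2 rises to a double bond. At the transition state the reacting atoms C4, C6, C8, O1 and S2 form a ring of five atoms.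

That leaves several open questions. Does the path stop at an intermediate? How long are the two bonds at the transition state, and which has come further? Where does the charge go as O1 parts from C8? How high is the climb, and where does the step end?

Take the path itself: along the path the bonds change in one stage. The saddle point has a single imaginary frequency of 322i cm-1, and its optimised structure shows 2.54 Å for C4-S2 and 2.10 Å for C8-O1 at the transition state. For comparison, the path opens with a C8-O1 distance of 1.43 Å at the reactant end of the path and closes with a C4-S2 distance of 1.84 Å at the product end of the path.

To measure progress we need a convention: bond orders are Wiberg bond orders in the IAO basis and charges are IAO charges, at B3LYP-D3(BJ)/def2-SVP. In this structure, C8-O1 has covered 64% of the way to its product bond order at the transition state, while C4-S2 has covered 29% of the way to its product bond order. Along the path C4-S2 lags behind C8-O1. Over the whole step, the two forming and breaking bonds have made 47% of their change in bond order on average at the transition state, and the transition state is central. The allyl carbons at this point show C4-C6 with a bond order of 1.47 at the transition state and C6-C8 with a bond order of 1.41.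

For the charge, compare O1 with a charge of -0.58 e at the reactant end of the path and O1 with a charge of -0.77 e at the transition state. On the sulfur, the pair is S2 with a charge of 1.24 e at the reactant end of the path and S2 with a charge of 1.44 e at the transition state.

Last comes the energy. Here, energies are given in electronic energy at ωB97M-V/def2-TZVP//B3LYP-D3(BJ)/def2-SVP in the gas phase, unless something else is named, and a barrier is counted from the reactant at its lowest located minimum. The calculation arrives at a barrier above the reactant at its lowest located minimum, in electronic energy at ωB97M-V/def2-TZVP//B3LYP-D3(BJ)/def2-SVP in the gas phase that comes to 38.2 kcal/mol. The step ends with a reaction energy of -11.8 kcal/mol between the reactant and the product, each at its lowest located minimum, in electronic energy at ωB97M-V/def2-TZVP//B3LYP-D3(BJ)/def2-SVP in the gas phase.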